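Both paths start from the same two molecules and end in the same kind of ring. One partner is `CCOC(=O)[N-:9]/[N+:2](C)=[N:3]/C`, a chain of three nitrogens in which N9 carries the ester group and N2 and N3 carry one methyl group each. The other is the alkyne `Cl[C:7]#[CH:8]`, with chlorine on C7 and hydrogen on C8. The two outer nitrogens of the chain, N9 and N3, reach for the two alkyne carbons, and a ring of five atoms closes. Two bonds form on either path. N3-N2 drops to a single bond and C7-C8 drops to a double bond. Nothing leaves: the ester group, both methyl groups, the chlorine and the hydrogen all stay in place on their atoms, and the two products are isomers.

Which carbon, then, goes to which nitrogen? There are two ways to pair them. Path 1 is drawn as `CCOC(=O)[N-:9]/[N+:2](C)=[N:3]/C.Cl[C:7]#[CH:8]>>CCOC(=O)[N:9]1[N:2](C)[N:3](C)[CH:8]=[C:7]1Cl`. Here N3-C8 forms and N9-C7 forms, and the ring runs N9, N2, N3, C8, C7 and back to N9. In the product, `CCOC(=O)N1C(Cl)=CN(C)N1C`, the carbon with chlorine is bonded to the nitrogen with the ester group. Path 2 is drawn as `CCOC(=O)[N-:9]/[N+:2](C)=[N:3]/C.Cl[C:7]#[CH:8]>>CCOC(=O)[N:9]1[N:2](C)[N:3](C)[C:7](Cl)=[CH:8]1`. Here N3-C7 forms and N9-C8 forms, and the ring runs N9, N2, N3, C7, C8 and back to N9. In the product, `CCOC(=O)N1C=C(Cl)N(C)N1C`, the carbon with chlorine is bonded to a nitrogen with a methyl group, and the carbon with hydrogen is bonded to the nitrogen with the ester group. The bonds that change are alike in kind, and the atoms they join are swapped.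

What does the transition state of path 1 look like? The reacting atoms form a ring of five atoms there, and the optimised structure has 2.10 Å for N3-C8 and 2.30 Å for N9-C7 at the transition state of path 1. A second measure of the same two bonds is at hand. By bond order is meant the Wiberg bond order in the IAO basis, at B3LYP-D3(BJ)/def2-SVP. On that measure, N3-C8 stands at 30% of its change in bond order at the transition state of path 1, and N9-C7 stands at 24% of its change in bond order.

Does path 2 look the same at its transition state? Again five atoms make up the ring of reacting atoms. The structure here has 2.17 Å for N3-C7 and 2.19 Å for N9-C8 at the transition state of path 2. In bond order, N3-C7 stands at 28% of its change in bond order, and N9-C8 stands at 28% of its change in bond order.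

How high does each transition state stand? Energies now enter the account, and their convention comes with them: unless something else is named, an energy here is an electronic energy at ωB97M-V/def2-TZVP on geometries from B3LYP-D3(BJ)/def2-SVP in the gas phase, and a barrier is counted from the separated molecules. Both paths share their starting point, the two molecules drawn at the outset. The calculation finds that going from path 2 to path 1 raises the barrier in electronic energy above the separated molecules at ωB97M-V/def2-TZVP//B3LYP-D3(BJ)/def2-SVP in the gas phase by 1.5 kcal/mol, from 10.3 kcal/mol to 11.8 kcal/mol. On the two pairings of nitrogen and carbon, the verdict is this: path 2 is favoured over path 1, of the paths computed.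

What sets the two transition states apart? Begin with the balance between the two new bonds inside each structure. On the one pairing, N9-C7 at the transition state of path 1, 2.30 Å, is longer than N3-C8, 2.10 Å. On the other, N3-C7 at the transition state of path 2, 2.17 Å, and N9-C8, 2.19 Å, are about the same, and in bond order N9-C8 and N3-C7 are about equally far along at the transition state of path 2.

Where do these structures stand between the starting molecules and the rings? The transition state is early in both paths.

And what of the two rings themselves, with chlorine next to different nitrogens? For the finished products, the reaction energy in electronic energy between the separate, relaxed molecules of the two sides at ωB97M-V/def2-TZVP//B3LYP-D3(BJ)/def2-SVP in the gas phase on path 2, -68.4 kcal/mol, is lower than that on path 1, -65.1 kcal/mol.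

One more comparison remains: what do the geometry calculations themselves give for the two barriers? There, the barrier in electronic energy above the separated molecules at B3LYP-D3(BJ)/def2-SVP in the gas phase on path 1, 6.5 kcal/mol, is higher than that on path 2, 4.8 kcal/mol.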